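`[Cl:3][C:8][Cl:5].CC[C:6]#[C:4]C(=O)OC`

On the alkyne, C6 carries an ethyl group and C4 carries a methyl ester group, whose carbonyl carbon is bonded directly to C4, and the reaction as drawn is `[Cl:3][C:8][Cl:5].CC[C:6]#[C:4]C(=O)OC>>CC[C:6]1=[C:4](C(=O)OC)[C@:8]1([Cl:3])[Cl:5]`. As drawn, from left to right, this step is an addition of a singlet carbene to an alkyne (a cyclopropene forms).

The carbene `[Cl:3][C:8][Cl:5]` is dichlorocarbene: one carbon, C8, with two chlorines on it, Cl3 and Cl5, and nothing else. As drawn, C8 has two neighbours and no formal charge. The alkyne `CC[C:6]#[C:4]C(=O)OC` is an internal alkyne and a methyl ester: C6 and C4 are joined by the triple bond, each has a single substituent, and neither bears a hydrogen. Its two ends differ, with the methylene carbon of the ethyl group on C6 and the ester carbonyl carbon on C4. The carbonyl group, the methoxy oxygen and the ethyl chain stand unchanged on both sides of the arrow, and none of the three species carries a formal charge.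

Two bonds form, and C8 is an end of each: C8-C6 and C8-C4. No bond breaks as drawn. The product `CC[C:6]1=[C:4](C(=O)OC)[C:8]1([Cl:3])[Cl:5]` has a new three-membered ring made of C8, C6 and C4. In that ring C6 and C4 are joined by a double bond, where the alkyne had its triple bond; C6 bears the ethyl group, C4 bears the ester group, and C8 bears Cl3 and Cl5 along with its two new ring bonds.

The geometries come from B3LYP-D3(BJ)/def2-SVP; the barriers, electronic energies in the gas phase, count from the complex of the two partners. Counted from the separated molecules this step's barrier at B3LYP-D3(BJ)/def2-SVP is negative, -4.7 kcal/mol: the two first bind to a complex 7.1 kcal/mol below them, and the saddle point still lies below where they started; so the barriers here count from that complex. Keep basis-set superposition in mind: with a double-zeta basis, partners that sit close use each other's basis functions, so the complex and the saddle point both come out a few kcal/mol too low relative to the separated molecules. +0.3 kcal/mol: by so much this step's barrier moves from B3LYP-D3(BJ)/def2-SVP, 2.4 kcal/mol, to B3LYP-D3(BJ)/def2-TZVP, 2.7 kcal/mol. That move has a median of +0.6 kcal/mol in its class (111 steps computed alike) and runs from 0.0 kcal/mol to +1.1 kcal/mol in eight of ten: this step lies inside that span. For a next step of this class computed alike: add the class's median to the barrier at B3LYP-D3(BJ)/def2-SVP and allow for 0.6 kcal/mol: in eight of ten or more of these steps the sum lay that near the barrier at B3LYP-D3(BJ)/def2-TZVP. For this step too the sum came within the allowance: 3.0 kcal/mol, 0.3 kcal/mol from its barrier at B3LYP-D3(BJ)/def2-TZVP; taken as it is, the barrier at B3LYP-D3(BJ)/def2-SVP misses that at B3LYP-D3(BJ)/def2-TZVP by 0.3 kcal/mol; this step is itself among the 111 steps counted.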